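`CO[C:5]1=[CH:7][CH:2]=[CH:6]C1.FC(F)C[CH:8]=[O:3]`

The methoxy group sits right on C5 of `CO[C:5]1=[CH:7][CH:2]=[CH:6]C1`, and the ethyl group sits on the same carbon of `CC[C:5]1=[CH:7][CH:2]=[CH:6]C1`. The partner in both is `FC(F)C[CH:8]=[O:3]`, with a methylene and then a difluoromethyl group on the carbonyl carbon C8. Whole reaction for the methoxy member: `CO[C:5]1=[CH:7][CH:2]=[CH:6]C1.FC(F)C[CH:8]=[O:3]>>CO[C@@:5]12C[C@@H:6]([CH:2]=[CH:7]1)[O:3][C@@H:8]2CC(F)F`. The ring of the diene has five atoms: C5, C7, C2, C6 and one methylene. Two bonds form, C5-C8 and C6-O3, and the varied group stands on an atom that gains a bond. C7-C2 rises to a double bond. C5-C7 drops to a single bond, C2-C6 drops to a single bond and C8-O3 drops to a single bond.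

The forecaster reasoned that the difluoromethyl group would pull density out of the carbonyl. The forecaster judged ethyl a weak donor and methoxy a strong one. Methoxy should raise the diene's filled frontier orbital and improve its match with the carbonyl. The forecaster thought some of that advantage would be lost with the donor on the carbon that bonds to C8. Methoxy should still stabilise any positive character on the diene fragment. Its oxygen should also make a smaller demand than a methylene next to the forming bond. The forecaster expected the methoxy member to have the lower barrier and guessed a figure for the gap.

Here the level is ωB97M-V/def2-TZVP//B3LYP-D3(BJ)/def2-SVP in the gas phase, energies are told in electronic energy and a barrier is measured from the separated molecules, save where something else is named. The blind forecast that the methoxy member would have the lower barrier does not hold: the barrier in electronic energy above the separated molecules at ωB97M-V/def2-TZVP//B3LYP-D3(BJ)/def2-SVP in the gas phase for the ethyl member, 20.0 kcal/mol, is lower than that for the methoxy member, 22.8 kcal/mol. On the gap, the blind forecast of 2.5 kcal/mol for the gap by which the methoxy member would lie below the other, both barriers taken in electronic energy above the separated molecules at ωB97M-V/def2-TZVP//B3LYP-D3(BJ)/def2-SVP in the gas phase, came out 5.3 kcal/mol too large. The difference itself: the barrier in electronic energy above the separated molecules at ωB97M-V/def2-TZVP//B3LYP-D3(BJ)/def2-SVP in the gas phase of the methoxy member lies 2.8 kcal/mol above that of the ethyl member.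

Now the transition states, each of them exo, with the reacting atoms in a ring of six atoms. Charges are IAO charges and bond orders are Wiberg bond orders in the IAO basis, at B3LYP-D3(BJ)/def2-SVP. The varied group stands on C5. Take C5-C8 by its two ends. At the C5 end, the charge on C5 at the transition state of the methoxy member, 0.19 e, is more positive than that at the transition state of the ethyl member, 0.01 e. At the C8 end, the charge on C8 at the transition state of the methoxy member, 0.11 e, is more negative than that at the transition state of the ethyl member, 0.14 e.

Now C6-O3 and the progress of the forming bonds. The two members are about the same in the mean share of their change in bond order that the two forming bonds have made, the charge on C6 and the charge on O3, all at the transition state. On how evenly the two bonds change, the synchronicity at the transition state of the ethyl member, 0.85, is smaller than that at the transition state of the methoxy member, 0.92. As for the place along the path, the transition state is central in both members.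

Where the step ends: the reaction energy in electronic energy between the separate, relaxed molecules of the two sides at ωB97M-V/def2-TZVP//B3LYP-D3(BJ)/def2-SVP in the gas phase for the methoxy member, -10.9 kcal/mol, is higher than that for the ethyl member, -13.9 kcal/mol. For the barriers once more, the barrier in electronic energy above the separated molecules at B3LYP-D3(BJ)/def2-SVP in the gas phase for the ethyl member, 16.7 kcal/mol, is lower than that for the methoxy member, 18.6 kcal/mol.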